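`[CH:2]#[N+:3][CH2-:1].C1CC[C:6](C2CC2)=[CH:4]C1`

Two bonds have to be made here: C2-C6 and C1-C4. C6-C4 drops to a single bond, and nothing in the drawing breaks outright. The reaction as drawn, for reference: `[CH:2]#[N+:3][CH2-:1].C1CC[C:6](C2CC2)=[CH:4]C1>>C1CC[C@:6]2(C3CC3)[CH:2]=[N:3][CH2:1][C@@H:4]2C1`.

The step drawn here, read from left to right, is a 1,3-dipolar cycloaddition of a nitrile ylide to an alkene.

Left partner, atom by atom: C2 carries one hydrogen and a triple bond to N3, N3 bears the formal plus charge, and C1 is a methylene end with the formal minus charge. N3 joins C2 to C1, so this partner offers two carbon ends. The right partner is a cyclohexene. Its alkene carbons are C6 and C4. C4 carries a hydrogen, while C6 carries the cyclopropyl group and no hydrogen.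

Now the wiring. C2 goes to C6 and C1 goes to C4, so the two carbon ends of the left partner bridge the alkene carbons. The product holds a new five-membered ring with one nitrogen in it, fused to the six-membered carbocycle. That new ring runs C6, C2, N3, C1, C4. On the product side both formal charges are gone, and C2 keeps its hydrogen and has a double bond to N3. N3-C1 is drawn single on both sides. C6 ends with four carbon neighbours, C4 with three carbons and a hydrogen, and the drawing fixes both as stereocentres.

Conventions for these notes: by bond order is meant the Wiberg bond order in the IAO basis. Also, energies are given in electronic energy at B3LYP-D3(BJ)/def2-SVP in the gas phase and a barrier is counted from the complex of the two partners, unless something else is named. Along the path the bonds change in one stage.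

The pairs to watch are C2 with C6 and C1 with C4: 4% into the stretch of the path in which the bonds change, the electronic energy at B3LYP-D3(BJ)/def2-SVP in the gas phase stands at 8.8 kcal/mol above the complex of the two partners; C2-C6 is 2.65 Å long (bond order 0.06), C1-C4 is 2.73 Å long (0.06).

Where does the transition state lie? 33% of the stretch of the path in which the bonds change lies before the transition state.

Back to C2 with C6 and C1 with C4: 33% into the stretch of the path in which the bonds change, the electronic energy at B3LYP-D3(BJ)/def2-SVP in the gas phase stands at 14.6 kcal/mol above the complex of the two partners; C2-C6 is 2.35 Å long (bond order 0.26), C1-C4 is 2.44 Å long (0.27).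

From the point at 33% of that stretch the energy has 73.4 kcal/mol yet to fall to the minimum at the product end of the path. The calculation finds a reaction energy of -58.8 kcal/mol at B3LYP-D3(BJ)/def2-SVP in the gas phase, in electronic energy, between the minima at the two ends of the path.

How high is the barrier? The climb comes out as a barrier of 14.6 kcal/mol at B3LYP-D3(BJ)/def2-SVP in the gas phase, in electronic energy, above the complex of the two partners. Right beside it stands a barrier of 16.2 kcal/mol at ωB97M-V/def2-TZVP//B3LYP-D3(BJ)/def2-SVP in the gas phase, in electronic energy, above the complex of the two partners.

And how far along are the two forming bonds at the transition state? At the transition state the two forming bonds stand, on average, at 27% of their change in bond order; under 40% counts as early and over 60% as late, so it is early; the per cent of the stretch measures something else, the place on the way. On the same geometries the more reliable ωB97M-V/def2-TZVP gives this step a reaction energy of -67.2 kcal/mol.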